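`NC[NH:1][CH2:5][O:2][CH3:6]`

Look with me at the ring of four atoms in which everything happens at the saddle point: N1, C5, O2 and C6. The reactant is `COCNCN`, and with labels it reads `NC[NH:1][CH2:5][O:2][CH3:6]`. What is joined to what? N1 is bonded to the methylene carbon C5, C5 to the oxygen O2, and O2 carries the methyl carbon C6. Now read the products, `[O:2]=[CH2:5]` and `NC[NH:1][CH3:6]`. The methyl group has changed its owner. C6-N1 forms, C6-O2 breaks, and C5-N1 breaks. What is left of the middle of the chain? C5 and O2 leave as a pair, and C5-O2 rises to a double bond. The aminomethyl group on N1 is a bystander in all of this.

So you have one step with a methyl carbon handed across from oxygen to nitrogen. The saddle point and the minima on both sides of it were optimised at B3LYP-D3(BJ)/def2-SVP, and the three other levels are single points on those structures. Two questions are open. How high is the barrier? And how much does the number depend on the level that you name with it?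

You need a convention before any energy: energies are given in electronic energy at B3LYP-D3(BJ)/def2-SVP in the gas phase, unless something else is named, and a barrier is counted from the minimum at the reactant end of the path.

Let us take the shifts one by one, each counted from the geometry's own level. Begin by leaving out the dispersion term and keeping all else: set against B3LYP-D3(BJ)/def2-SVP, B3LYP/def2-SVP//B3LYP-D3(BJ)/def2-SVP raises the barrier, counted from the minimum at the reactant end of the path, by 1.4 kcal/mol, both in electronic energy in the gas phase. Next comes the second level, with its other basis set: set against B3LYP-D3(BJ)/def2-SVP, M06-2X/def2-TZVP//B3LYP-D3(BJ)/def2-SVP raises the barrier, counted from the minimum at the reactant end of the path, by 5.3 kcal/mol, both in electronic energy in the gas phase. And the third? There, set against B3LYP-D3(BJ)/def2-SVP, ωB97M-V/def2-TZVP//B3LYP-D3(BJ)/def2-SVP raises the barrier, counted from the minimum at the reactant end of the path, by 1.7 kcal/mol, both in electronic energy in the gas phase.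

Now you are ready for the barriers themselves, in the same order of levels. For this methyl transfer, the barrier in electronic energy above the minimum at the reactant end of the path in the gas phase, always with the saddle point and the minima on both sides as optimised at B3LYP-D3(BJ)/def2-SVP, comes to 71.8 kcal/mol at B3LYP-D3(BJ)/def2-SVP, 73.2 kcal/mol at B3LYP/def2-SVP, 77.1 kcal/mol at M06-2X/def2-TZVP and 73.5 kcal/mol at ωB97M-V/def2-TZVP.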